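In `CC[C:2](=[CH2:8])[C:7](C)(C)[C:9](C)=O>>CC[C:2]1([C:9](C)=O)[CH2:8][C:7]1(C)C`, an ethyl group sits on C2, a terminal methylene, C8, is double-bonded to C2, two methyl groups sit on C7, and C9 is the carbonyl carbon of an acetyl group attached to C7. Its class: steps of two public data sets, computed anew, in which bonds between the same elements form, break and change their order in the same pattern.

The reactant is an open-chain ketone with one carbon-carbon double bond. C2 carries that double bond to C8, the ethyl group and a link to C7, so it bears no hydrogen. C8 is the methylene end of the alkene and carries two hydrogens. C7 is a quaternary carbon, joined to C2, to C9 and to its two methyl groups, and it stands between the alkene and the carbonyl group. In the reactant, C7 and C8 are both joined to C2 and not to each other; C9 is joined to C7 and not to C2. Reactant and product are isomers: nothing enters or leaves in this step.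

C7-C9 breaks, so the acetyl group parts from C7. C9-C2 forms, so the same acetyl group ends on C2. C7-C8 forms, and C2-C8 drops to a single bond. The methyl group and the oxygen on C9 stay in place. The reacting atoms C2, C7, C8 and C9 form a ring of four atoms at the saddle point.

The product is a cyclopropane, with a new three-membered ring of C2, C7 and C8. C2 now bears the ethyl and acetyl groups, C7 keeps its two methyl groups, and C8 is a ring methylene.

Counted from the minimum at the reactant end of the path: electronic energies, gas phase, geometries from B3LYP-D3(BJ)/def2-SVP throughout. +0.6 kcal/mol: by so much this step's barrier moves from B3LYP/def2-SVP, 79.3 kcal/mol, to B3LYP-D3(BJ)/def2-SVP, 79.9 kcal/mol. Of its class 256 steps are computed alike: for them that move has a median of -0.5 kcal/mol, and eight of ten lie between -1.8 kcal/mol and +0.2 kcal/mol: this step lies over the upper end of that span. The class's median move, -0.5 kcal/mol, is small: what counts on a next step of this class computed alike is the allowance: the barrier at B3LYP/def2-SVP with the median added came within 1.3 kcal/mol of the barrier at B3LYP-D3(BJ)/def2-SVP in eight of ten or more of these steps. For this step too the sum came within the allowance: 78.8 kcal/mol, 1.1 kcal/mol from its barrier at B3LYP-D3(BJ)/def2-SVP; that allowance is the span's longer side: a step can lie beyond the nearer end of the span and within the allowance; taken as it is, the barrier at B3LYP/def2-SVP misses that at B3LYP-D3(BJ)/def2-SVP by 0.6 kcal/mol; this step is one of the 256 steps counted.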